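The bonds to be made and broken can be read straight from the drawn step, `C[C:3](=O)[CH2:8][C:6](N)=[C:9]=O>>C[C:3](=O)[C:9](=O)[C:6](N)=[CH2:8]`. C9-C3 is the new bond, and C3-C8 breaks. C6-C8 rises to a double bond, and C9-C6 drops to a single bond. In the reactant, C8 is a methylene carbon that joins C3, the carbonyl carbon bearing the methyl group, to C6, which carries the amino group and is doubly bonded to C9; C9 in turn is doubly bonded to its oxygen. In the product, C3 and C9 are neighbouring carbonyl carbons, C6 still carries the amino group, and C8 has become a terminal methylene group. The unit of C3, its methyl group and its oxygen has thus moved from C8 to C9, across C6, and C8 keeps both of its hydrogens.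

At the saddle point the reacting atoms C3, C8, C6 and C9 form a ring of four atoms. The calculation locates that saddle point, and the minima on both sides of it, at B3LYP-D3(BJ)/def2-SVP in the gas phase. Two further levels, M06-2X/def2-TZVP and ωB97M-V/def2-TZVP, are single points on those same geometries. How high is the barrier of this migration at each of the three levels, and how far apart do the levels put it? Throughout, barriers are counted from the minimum at the reactant end of the path; unless something else is named they are given in electronic energy, in the gas phase, at B3LYP-D3(BJ)/def2-SVP. For the first of the two single-point levels, in electronic energy in the gas phase, the change from B3LYP-D3(BJ)/def2-SVP to M06-2X/def2-TZVP//B3LYP-D3(BJ)/def2-SVP raises the barrier, counted from the minimum at the reactant end of the path, by 1.9 kcal/mol. For the second, in electronic energy in the gas phase, the change from B3LYP-D3(BJ)/def2-SVP to ωB97M-V/def2-TZVP//B3LYP-D3(BJ)/def2-SVP raises the barrier, counted from the minimum at the reactant end of the path, by 1.7 kcal/mol. And the barriers themselves? As computed, with the saddle point and the minima on both sides kept as optimised at B3LYP-D3(BJ)/def2-SVP, the barrier in electronic energy above the minimum at the reactant end of the path in the gas phase comes to 50.9 kcal/mol at B3LYP-D3(BJ)/def2-SVP, 52.8 kcal/mol at M06-2X/def2-TZVP and 52.5 kcal/mol at ωB97M-V/def2-TZVP.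

Now the two ends of the path. The optimised structures give a -12.0 kcal/mol reaction energy in electronic energy between the minima at the two ends of the path at B3LYP-D3(BJ)/def2-SVP in the gas phase. The first single-point level assigns the same pair of minima a -8.9 kcal/mol reaction energy in electronic energy between the minima at the two ends of the path at M06-2X/def2-TZVP//B3LYP-D3(BJ)/def2-SVP in the gas phase. The second assigns them a -8.9 kcal/mol reaction energy in electronic energy between the minima at the two ends of the path at ωB97M-V/def2-TZVP//B3LYP-D3(BJ)/def2-SVP in the gas phase.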